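In `C/[N+:4]([CH2-:2])=[CH:5]/c1ccc(F)cc1.C[CH:1]=[CH2:8]>>C[N:4]1[CH2:2][C@H:1](C)[CH2:8][C@@H:5]1c1ccc(F)cc1`, the bonds to be made are C5-C8 and C2-C1. As drawn, from left to right, this step is a 1,3-dipolar cycloaddition of an azomethine ylide to an alkene. The left side holds two molecules. The ylide `[CH2-:2]/[N+:4](C)=[CH:5]\c1ccc(F)cc1` has a chain of three atoms, C2, N4 and C5, with N4 in the middle. N4 carries a methyl group and a formal positive charge and is doubly bonded to C5. C2 is a methylene end with a formal negative charge, and C5 bears one hydrogen and a para-fluorophenyl group. The alkene `[CH2:8]=[CH:1]C` is propene: C1 bears one hydrogen and a methyl group, and C8 is the methylene end, joined to C1 by the double bond. The right side holds one molecule, `C[C@@H:1]1[CH2:8][C@H:5](c2ccc(F)cc2)[N:4](C)[CH2:2]1`, a saturated ring of five atoms with one nitrogen. Both new bonds join carbon to carbon. No bond is broken outright: C5-N4 drops to a single bond, and C8-C1 drops to a single bond. The product carries no formal charges, and N4 is an amine nitrogen bonded to its methyl group, C2 and C5. C1 and C5 are stereocentres in the product, C1 with the methyl group and C5 with the para-fluorophenyl group, and the drawing specifies the configuration at each. The comparison is of electronic energies in the gas phase; the geometries come from B3LYP-D3(BJ)/def2-SVP and stay the same at both levels; by reaction energy is meant the difference between the separate, relaxed molecules of the two sides. For this step the calculation gives a reaction energy of -64.6 kcal/mol at B3LYP-D3(BJ)/def2-SVP and of -72.2 kcal/mol at ωB97M-V/def2-TZVP: a shift of -7.6 kcal/mol. In this class, with 449 steps counted, the shift has a median of -6.9 kcal/mol, eight of ten from -8.5 kcal/mol to -5.0 kcal/mol; this step, one of those counted, lies inside that span. With a further step of this class in hand, the class's rule gives that step's reaction energy at ωB97M-V/def2-TZVP as the one at B3LYP-D3(BJ)/def2-SVP less 6.9 kcal/mol; 1.9 kcal/mol is the margin, as far as that span reaches from the median; the margin is on the shift between the two levels alone, not on how accurate either level is. Worked on this step, -64.6 kcal/mol less 6.9 kcal/mol makes -71.5 kcal/mol; the value computed at ωB97M-V/def2-TZVP is -72.2 kcal/mol; the difference, 0.7 kcal/mol, is inside the margin.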